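`CC(=O)[CH:6]=[N+:3]=[N-:1].CCO[CH:4]=[C:8](C)C`

Let us start with the ring of five atoms in which the bonds change: C6, N3, N1, C4 and C8. The reaction on our board is `CC(=O)[CH:6]=[N+:3]=[N-:1].CCO[CH:4]=[C:8](C)C>>CCO[C@@H:4]1[N:1]=[N:3][C@@H:6](C(C)=O)[C:8]1(C)C`. The step drawn here, read from left to right, is a 1,3-dipolar cycloaddition of a diazo compound to an alkene.

We read the left side slowly. In the diazo compound, C6 carries a hydrogen and the carbonyl group, and it is joined to N3, which is joined in turn to the terminal N1. N3 bears the formal positive charge and N1 the formal negative one. In the alkene, C4 carries a hydrogen and the ethoxy group, while C8 carries two methyl groups.

Now the right side. Two bonds form, C6-C8 and N1-C4, and a ring closes. C6-N3 drops to a single bond, and C8-C4 drops to a single bond. In the drawn ring, N1 and N3 are joined by a double bond, C4 holds the ethoxy group, C6 holds the carbonyl group, and C8 stands between those two carbons with its two methyl groups. The formal charges are gone. The carbonyl group on C6 is s-trans at the transition state, with its oxygen on the side of its bond to C6 away from the double bond C6-N3.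

That much we take from the drawing. What it leaves open is the height of the climb and the place of its top, and for those we turn to the calculation. Unless the sentence names something else, read every energy as electronic energy at B3LYP-D3(BJ)/def2-SVP in the gas phase and every barrier as measured from the complex of the two partners. Bond orders are Wiberg bond orders in the IAO basis and charges are IAO charges.

How high is the barrier? Here the calculation finds a 27.9 kcal/mol barrier in electronic energy above the complex of the two partners at B3LYP-D3(BJ)/def2-SVP in the gas phase. Beside it stands a 31.2 kcal/mol barrier in electronic energy above the complex of the two partners at ωB97M-V/def2-TZVP//B3LYP-D3(BJ)/def2-SVP in the gas phase.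

Where does the transition state lie? 37% of the stretch of the path in which the bonds change lies before the transition state.

Is that transition state early or late? Early or late is judged here by the bond orders: on average the two forming bonds have come 35% of their way at the transition state (early under 40%, late over 60%), which makes it early; the place on the way, in per cent of the stretch, is a second measure. The path has a single stage.

We keep our eyes on the atom pairs C6 and C8, N1 and C4, the two new bonds on our board. For these pairs, the point at 52% of the stretch of the path in which the bonds change has an electronic energy at B3LYP-D3(BJ)/def2-SVP in the gas phase of 24.7 kcal/mol above the complex of the two partners, with 2.05 Å for C6-C8 (bond order 0.57), 2.11 Å for N1-C4 (0.50). Then, with the same atoms in view, the point at 100% of that stretch has an energy of -7.5 kcal/mol, with 1.59 Å for C6-C8 (bond order 0.93), 1.64 Å for N1-C4 (0.86).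

From the point at 100% of that stretch the energy has 5.8 kcal/mol yet to fall to the minimum at the product end of the path. For the step as drawn, the calculation gives a reaction energy of -13.3 kcal/mol in electronic energy between the minima at the two ends of the path at B3LYP-D3(BJ)/def2-SVP in the gas phase. With the geometries unchanged, a better level, ωB97M-V/def2-TZVP, gives this step a reaction energy of -22.4 kcal/mol.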